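In `C[B:4](C)[C@H:1]1[CH:2]=[CH:7][CH:3]=[C:9]1F>>C[B:4](C)[C@@H:2]1[CH:1]=[C:9](F)[CH:3]=[CH:7]1`, B4-C2 forms and B4-C1 breaks. The step drawn here, read from left to right, is a [1,5]-sigmatropic shift of a boryl group around a cyclopentadiene ring.

The reactant is a five-membered ring of carbon atoms carrying a dimethylboryl group and one fluorine. Read round from C1, the ring runs C1, C2, C7, C3, C9 and closes back on C1. C1 is the one saturated ring carbon: it bears B4 and one hydrogen, and its ring neighbours are C2 and C9. B4 has three bonds as drawn, two to methyl groups and one to C1. The two ring double bonds of the reactant are C2-C7 and C3-C9. C9 bears the fluorine and is bonded directly to C1, so the fluorine stands on a ring neighbour of the boron-bearing carbon. C2, the other neighbour of C1, bears one hydrogen, and so do C7 and C3.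

The double bonds of the ring change places in the same step: C2-C7 drops to a single bond, C3-C9 drops to a single bond, C1-C9 rises to a double bond and C7-C3 rises to a double bond. In the product the saturated ring carbon is C2, which bears B4 and its hydrogen, and the fluorine-bearing C9 is now one ring atom removed from it. The carbon-fluorine bond and the two boron-methyl bonds are the same on both sides of the arrow.

Counted from the reactant at its lowest located minimum: electronic energies, gas phase, geometries from B3LYP-D3(BJ)/def2-SVP throughout. The barrier of this step: 2.3 kcal/mol at M06-2X/def2-TZVP; 3.1 kcal/mol at ωB97M-V/def2-TZVP; the move, +0.8 kcal/mol. For that change the class's median is +0.6 kcal/mol over 44 steps computed alike; eight of ten lie between 0.0 kcal/mol and +0.9 kcal/mol; this step lies inside that span. What to allow for on a next step of this class computed alike: 0.6 kcal/mol around the barrier at M06-2X/def2-TZVP with the class's median added, as in eight of ten or more of these steps. For this step too the sum came within the allowance: 2.9 kcal/mol, 0.2 kcal/mol from its barrier at ωB97M-V/def2-TZVP; with nothing added the two barriers lie 0.8 kcal/mol apart; this step is one of the 44 steps counted.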